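Let us put the step on the board: `c1cc(ccc1)CNc1n2c(nc(c1)NC[C@@H]1C[C@H](C[N:2]1CCC[CH2:9][Br:1])OC)c(C(C)C)cn2>>c1ccc(CNc2cc(nc3n2ncc3C(C)C)NC[C@@H]2C[C@@H](OC)C[N+:2]32CCC[CH2:9]3)cc1.[Br-:1]`. As drawn, the step is a cyclisation in which an amine displaces bromide from its own chain.

The forecaster thought the gas phase would be the main difficulty for a step from a neutral molecule to an ion pair. The forecaster argued that the separation of positive nitrogen and negative bromide would have to be paid for almost entirely by attraction within the molecule. The forecaster expected this to push the barrier up and to make the transition state late. The forecaster pictured the carbon-bromine bond well stretched there and the new nitrogen-carbon bond fairly short.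

Several features should pull the barrier back down: a fairly nucleophilic tertiary amine at N2, an unhindered primary carbon at C9 and a good leaving group in bromide. The forecaster judged the five-membered closure to be entropically cheap, with only a few rotors frozen. The forecaster also expected some cost from bending the nitrogen-carbon-bromine angle away from linear and from the neighbouring side chain bearing on the approach to N2. The forecaster thought the amine hydrogen on the side chain could make a weak contact with the departing bromide and ease the growing negative charge. The forecaster concluded with a single figure for the barrier and a single length for each changing bond.

We keep the drawing in view. In the reactant N2 belongs to a five-membered ring and carries a four-carbon chain, with Br1 on the terminal carbon C9. In the product N2 bears a positive charge and belongs to two five-membered rings, and bromide stands apart as an anion.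

Now we turn to the calculation. Geometries and energies rest on a neural network potential named OrbMol v2. Barriers start from the minimum at the start of the path, in gas-phase free energy (298 K, 1 atm, Grimme's treatment of low modes).

How high is the climb? The computed step has a 27.9 kcal/mol barrier. The blind forecast of 23.0 kcal/mol for the barrier came out 4.9 kcal/mol too low. For the step as a whole we write down a reaction energy of 4.1 kcal/mol, from one end of the path to the other, the products staying together as an ion pair. A single initial conformer stands behind the barrier.

Next we look inside the saddle point. Bond orders are Wiberg's, taken from GFN2-xTB. The two changing bonds come out with a bond order of 0.33 for N2-C9 in the transition structure and a bond order of 0.55 for C9-Br1. By these bond orders, the transition state comes earlier than the forecaster expected.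

Take N2-C9 now. The optimised structures have an N2-C9 length of 1.51 Å at the path's product end and an N2-C9 distance of 2.04 Å in the transition state. The guess of 2.03 Å for N2-C9 ended up 0.01 Å too short.

On the bromine side, we find C9-Br1 measuring 1.95 Å at the path's reactant end and a C9-Br1 distance of 2.53 Å at the saddle point. The guess of 2.60 Å for C9-Br1 was 0.07 Å too long. The potential stands in for ωB97M-V in def2-TZVPD. The uphill reaction energy belongs to the gas phase. A polar solvent stabilises the ammonium and bromide ions, and there such a ring closure runs downhill.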